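Let us put both molecules on the board and read what is drawn. The first partner is `C[C:6](C)=[N+:8]=[CH-:1]`: a chain of three atoms, C6, N8 and C1. C6 bears two methyl groups, N8 in the middle carries the formal positive charge, and C1 at the end has one hydrogen and the formal negative charge. The second partner is `C[CH:4]=O`: C4 is the carbonyl carbon, with a methyl group, the oxygen and the hydrogen H4 on it.

Now the product, `C[C:4](=O)[C:6](C)(C)[N:8]=[CH2:1]`. C4 keeps its methyl group and its oxygen, and it is now bonded to C6, which still has its two methyl groups. H4 has left C4 and sits on C1, which has become a methylene end, double-bonded to N8. Reading one drawing against the other, we get the list of events. C6-C4 forms. C1-H4 forms. C4-H4 breaks. The two ends of the three-atom chain each take something from the aldehyde: one end takes the acyl carbon, the other end takes the hydrogen.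

What do we want to know? Where on the path does the transition state lie? How high is it? Does all of this happen in one go, or in separate episodes? And where does the hydrogen stand when the energy is at its top?

Two conventions, so that we read every number alike. On energies: unless something else is named, an energy here is an electronic energy at B3LYP-D3(BJ)/def2-SVP in the gas phase, and a barrier is counted from the complex of the two partners. On bonding: by bond order is meant the Wiberg bond order in the IAO basis, by charge the IAO charge.

We start at the reactant end and look at three things: how long the aldehyde's own bond to H4 still is, and how wide the two gaps are that must close. In the calculation, at 3% of the stretch of the path in which the bonds change the electronic energy at B3LYP-D3(BJ)/def2-SVP in the gas phase is 11.2 kcal/mol above the complex of the two partners, with C1-H4 at 2.03 Å (bond order 0.05), C6-C4 at 2.53 Å (0.07), C4-H4 at 1.11 Å (0.86).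

Next we ask for the top of the path. The computed profile shows that the transition state comes at 46% of the stretch of the path in which the bonds change, and judged by how far the bond changes have come, the transition state is early. For the hydrogen, which sits between its old carbon and its new one, at the transition state, C1-H4 and C4-H4 are about equally far along. On the question of episodes, along the path the bonds change in one stage.

How high is that top? The path itself has a barrier of 25.5 kcal/mol in electronic energy above the complex of the two partners at B3LYP-D3(BJ)/def2-SVP in the gas phase. A single-point energy on the same geometries yields a barrier of 27.7 kcal/mol in electronic energy above the complex of the two partners at ωB97M-V/def2-TZVP//B3LYP-D3(BJ)/def2-SVP in the gas phase.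

Now we walk on past the top, toward the product end, and look at the same three contacts again. Where is H4 now, and what remains of the gap between the two carbon atoms? The answer for the molecule is that at 77% of the stretch of the path in which the bonds change the electronic energy at B3LYP-D3(BJ)/def2-SVP in the gas phase is 7.8 kcal/mol below the complex of the two partners, with C1-H4 at 1.11 Å (bond order 0.88), C6-C4 at 2.00 Å (0.70), C4-H4 at 1.96 Å (0.05).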